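Look at the step as drawn, `C[C@@H:4]1[CH:9]=[C:1](c2ccc(F)cc2)[CH2:3][C:7]1=[O:5]>>C/[CH:4]=[CH:9]/[C:1](c1ccc(F)cc1)=[CH2:3].[C-:7]#[O+:5]`, and start with what flanks the carbonyl carbon C7, which carries O5. On one side stands C4, a ring carbon bearing one hydrogen and a methyl group; on the other stands C3, a methylene group. What lies beyond them? C4 is bonded to C9, which bears one hydrogen, and C3 is bonded to C1, which bears a para-fluorophenyl group. C9 and C1 share the double bond of the ring. Count round the ring, C7, C4, C9, C1, C3, and you have five atoms. C4 is the one stereocentre of the molecule as drawn.

The step drawn here, read from left to right, is a cheletropic loss of carbon monoxide from a cyclic ketone to a diene.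

Which bonds go? Two of them: C4-C7 breaks and C3-C7 breaks, so C7 leaves the ring, carrying O5 and nothing else. C4 and C3 stay apart, so no new ring closes. What happens to the bonds that remain? C4-C9 rises to a double bond, C1-C3 rises to a double bond, and C9-C1 drops to a single bond. In the departing fragment, C7-O5 rises from the double bond of the ketone to the triple bond drawn for carbon monoxide, with a formal negative charge on C7 and a formal positive charge on O5. And what is new in the open-chain diene? C4 is no longer a stereocentre: it is now an alkene carbon bearing its methyl group, with C4-C9 drawn trans, and C3 is a terminal methylene group.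

Counted from the reactant at its lowest located minimum: electronic energies, gas phase, geometries from B3LYP-D3(BJ)/def2-SVP throughout. -0.7 kcal/mol: by so much this step's barrier moves from B3LYP/def2-SVP, 53.8 kcal/mol, to B3LYP-D3(BJ)/def2-SVP, 53.1 kcal/mol. The class's own record, 378 steps computed alike: a median move of -1.1 kcal/mol, eight of ten from -1.8 kcal/mol to -0.6 kcal/mol: this step lies inside that span. For a next step of this class computed alike: add the class's median to the barrier at B3LYP/def2-SVP and allow for 0.7 kcal/mol: so near the sum came to the barrier at B3LYP-D3(BJ)/def2-SVP in eight of ten or more of these steps. On this step itself 53.8 kcal/mol with the median added gives 52.7 kcal/mol, 0.4 kcal/mol from the 53.1 kcal/mol at B3LYP-D3(BJ)/def2-SVP: within that allowance.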